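The bonds that have to be made and broken are named by the atom labels of the reaction as drawn, `[H]/N=[C:6](/C)[NH2:7].N/[CH:5]=[CH:1]\N>>[H]/N=[C:6](/C)[C@@H:5](N)[CH:1](N)[NH2:7]`. A carbon-carbon bond forms, a carbon-nitrogen bond forms, a carbon-nitrogen bond breaks and a carbon-carbon double bond becomes a single bond: this step and the other members of its class, steps that start from two molecules, taken from a public data set and computed anew, share this pattern of bonds. In the steps of one class the same bonds change and the same ones share an atom; the members have at most 10 non-hydrogen atoms. One reactant is the amidine `[H]/N=[C:6](/C)[NH2:7]`. Its carbon C6 carries a methyl group, a doubly bonded imine nitrogen and the amino nitrogen N7. The other reactant is 1,2-diaminoethene, `N/[CH:5]=[CH:1]\N`, whose alkene carbons C1 and C5 each carry one hydrogen and one amino group. The two molecules become joined at two places. C6-C5 forms, linking the amidine carbon to one alkene carbon, and N7-C1 forms, linking the amino nitrogen to the other alkene carbon. C6-N7 breaks, separating N7 from the amidine carbon, and C1-C5 drops to a single bond. At the saddle point the reacting atoms C6, N7, C1 and C5 form a ring of four atoms. The product, `[H]/N=[C:6](/C)[C@@H:5](N)[CH:1](N)[NH2:7]`, is an open chain in which C6 bears C5 in place of N7. C5 is now drawn as a stereocentre, with hydrogen, one amino group, C6 and C1 around it, and C1 now bears two amino groups, its own and N7. Barriers from the separated molecules, in electronic energy, in the gas phase, on geometries optimised at B3LYP-D3(BJ)/def2-SVP. 50.7 kcal/mol at B3LYP/def2-SVP, 43.5 kcal/mol at B3LYP-D3(BJ)/def2-SVP: this step's barrier moves by -7.2 kcal/mol between the two. The class's own record, 217 steps computed alike: a median move of -7.1 kcal/mol, eight of ten from -9.3 kcal/mol to -5.9 kcal/mol: this step lies inside that span. For a next step computed alike expect the barrier at B3LYP-D3(BJ)/def2-SVP within 2.2 kcal/mol of its barrier at B3LYP/def2-SVP plus the class's median: eight of ten or more of the counted steps lay inside. On this step itself the barrier at B3LYP/def2-SVP lies 7.2 kcal/mol from the one at B3LYP-D3(BJ)/def2-SVP; the median added brings it to 43.6 kcal/mol, 0.1 kcal/mol away: within the allowance. The 217 steps counted include this step.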